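On seeing `CC/[CH:4]=[CH:3]/[CH2:5][O:8][C:7]#[N:9]` beside `CC[C@H:4]([CH:3]=[CH2:5])[N:9]=[C:7]=[O:8]`, the forecaster thought of a single pericyclic event within a ring of six reacting atoms. The drawn structures allow that much to be read off directly. The cyanate group hangs from the methylene carbon C5 through O8, and its terminal nitrogen N9 ends up on C4, the alkene carbon that bears the ethyl group. N9-C4 forms and O8-C5 breaks. In the same step C3-C4 drops to a single bond and C5-C3 rises to a double bond, while C7-N9 drops to a double bond and C7-O8 rises to a double bond as the cyanate group becomes an isocyanate group.

The forecaster reasoned that the isocyanate should be considerably the more stable arrangement of the group's three atoms, so that the driving force would be strong. It reasoned further that the ethyl group on C4 would support partial positive character in the allyl fragment, and that O8 should be well suited to carry developing negative charge. The forecaster judged rearrangements of this type to be very facile and expected a barrier to suit. From the strong driving force the forecaster inferred an early transition state. The breaking bond was expected to be only moderately stretched, and the forming bond was expected to be still long.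

Geometry is the natural place to begin the comparison. The bond that breaks starts with O8-C5 measuring 1.48 Å at the reactant end of the path, and the optimised saddle point has O8-C5 measuring 2.04 Å at the transition state. For this distance, the forecast of 1.95 Å for O8-C5 came out 0.09 Å too short, which counts as a hit. The bond that forms is found with N9-C4 measuring 2.49 Å, against N9-C4 measuring 1.45 Å at the product end of the path. The blind forecast of 2.25 Å for N9-C4 at the transition state came out 0.24 Å too short.

Distances alone do not say how far each bond has changed, and bond orders serve for that; by bond order is meant the Wiberg bond order in the IAO basis, by charge the IAO charge, at B3LYP-D3(BJ)/def2-SVP. The saddle point carries an O8-C5 bond order of 0.33 at the transition state and an N9-C4 bond order of 0.16. Expressed as progress, O8-C5 has covered 60% of the way to its product bond order, whereas N9-C4 has covered 16% of the way to its product bond order. The calculation also finds that along the path the bonds change in one stage, with a synchronicity of 0.43 at the transition state. The two changes can be averaged: on average the two forming and breaking bonds stand at 38% of their change in bond order at the transition state. As to where the saddle point lies on the way from cyanate to isocyanate, the blind forecast that the transition state would be early holds: the transition state is early.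

The energies remain, and a convention is needed for them: what follows is free energy (harmonic, 1 atm) at ωB97M-V/def2-TZVP on geometries from B3LYP-D3(BJ)/def2-SVP in the gas phase wherever nothing else is named, with each barrier counted from the reactant at its lowest located minimum. The two sides of the reaction are separated by a reaction energy in free energy (harmonic, 1 atm) between the separate, relaxed molecules of the two sides at ωB97M-V/def2-TZVP//B3LYP-D3(BJ)/def2-SVP in the gas phase that comes to -25.3 kcal/mol. The climb to the six-membered saddle point comes out as a barrier of 17.3 kcal/mol in free energy (harmonic, 1 atm) above the reactant at its lowest located minimum at ωB97M-V/def2-TZVP//B3LYP-D3(BJ)/def2-SVP in the gas phase. On this quantity, the blind forecast of 24.0 kcal/mol for the barrier in free energy (harmonic, 1 atm) above the reactant at its lowest located minimum at ωB97M-V/def2-TZVP//B3LYP-D3(BJ)/def2-SVP in the gas phase came out 6.7 kcal/mol too high.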